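A: Two paths leave one ether with the same bonds to make and break: what tells them apart at their transition states?

B: Start from the structure. What are we looking at?

A: The reactant is `CCC/[CH:3]=[CH:4]\[O:1][CH2:9][CH:8]=[CH2:6]`. A propyl chain stands on C3, and C3 carries a double bond to C4. C4 is joined to O1, O1 to the methylene carbon C9, C9 to C8, and C8 carries a double bond to the terminal methylene carbon C6.

B: And the two ends of that chain, C3 and C6?

A: They meet. The overall change is `CCC/[CH:3]=[CH:4]\[O:1][CH2:9][CH:8]=[CH2:6]>>CCC[C@H:3]([CH2:6][CH:8]=[CH2:9])[CH:4]=[O:1]`. C3-C6 forms and O1-C9 breaks. C4-O1 rises to a double bond and C9-C8 rises to a double bond, while C3-C4 drops to a single bond and C8-C6 drops to a single bond. C4 ends up in an aldehyde group.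

B: Then where do the paths fork, if the bond list is shared?

A: In the shape of the transition state. The reacting atoms form a ring of six atoms at the transition state: a chair on one path, a boat on the other. The chair path leads to `[CH2:9]=[CH:8][CH2:6][C@H:3]([CH:4]=[O:1])CCC` and the boat path to `[CH2:9]=[CH:8][CH2:6][C@@H:3]([CH:4]=[O:1])CCC`, drawn with opposite configuration at C3. These are mirror images, and the hand drawn is arbitrary: the ether is achiral, so each path gives both equally.

B: Three things stay open, then. How long are the two changing bonds at each transition state? How high is each barrier? And does anything in the geometry go along with the barrier?

A: Begin with the chair. Its saddle point shows 2.39 Å for C3-C6 and 1.93 Å for O1-C9 at the chair transition state.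

B: Those are distances. How far has each bond come in its bonding?

A: For that I turn to bond orders: the bond orders are of Wiberg's kind, in the IAO basis, at B3LYP-D3(BJ)/def2-SVP. Of the two changing bonds, at the chair transition state, C3-C6 is less advanced than O1-C9.

B: Now the boat, the same two bonds.

A: The boat saddle point has 2.49 Å for C3-C6 and 2.02 Å for O1-C9 at the boat transition state, and O1-C9 is further along than C3-C6 at the boat transition state.

B: Now the heights. What does each path come to?

A: What follows is electronic energy at ωB97M-V/def2-TZVP on geometries from B3LYP-D3(BJ)/def2-SVP in the gas phase wherever nothing else is named, with each barrier counted from the reactant at its lowest located minimum. On that footing, going from the chair path to the boat path raises the barrier in electronic energy above the reactant at its lowest located minimum at ωB97M-V/def2-TZVP//B3LYP-D3(BJ)/def2-SVP in the gas phase by 5.3 kcal/mol, from 31.2 kcal/mol to 36.5 kcal/mol. The chair path is favoured over the boat path, of the paths computed.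

B: And the energies from the geometry step itself?

A: There, the barrier in electronic energy above the reactant at its lowest located minimum at B3LYP-D3(BJ)/def2-SVP in the gas phase on the chair path, 26.3 kcal/mol, is lower than that on the boat path, 30.5 kcal/mol.

B: What about the products?

A: For the products, the reaction energy in electronic energy between the separate, relaxed molecules of the two sides at ωB97M-V/def2-TZVP//B3LYP-D3(BJ)/def2-SVP in the gas phase on the boat path, -16.8 kcal/mol, is higher than that on the chair path, -17.9 kcal/mol. Enantiomers are equal in energy, so that gap can only come from the conformers computed.

B: Back to the transition states, one question at a time. How do the bond orders of the forming bond compare?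

A: For C3-C6, the share of its change in bond order that C3-C6 has made at the chair transition state, 30%, and that at the boat transition state, 27%, are about the same.

B: And the breaking bond?

A: The share of its change in bond order that O1-C9 has made at the boat transition state, 62%, is larger than that at the chair transition state, 54%, and O1-C9 at the boat transition state, 2.02 Å, is longer than that bond at the chair transition state, 1.93 Å.

B: Where on the path do the saddle points lie?

A: The transition state is central in both paths.

B: And the length of the forming bond?

A: C3-C6 at the chair transition state, 2.39 Å, is shorter than that bond at the boat transition state, 2.49 Å.

B: Does the C3-C6 distance at the transition state go along with the barrier in this pair?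

A: In this pair the lower barrier in electronic energy above the reactant at its lowest located minimum at ωB97M-V/def2-TZVP//B3LYP-D3(BJ)/def2-SVP in the gas phase goes with the shorter C3-C6 distance at the transition state.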